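`[CH2:9]=[N+:8]=[N-:4].C[C:5](C)=[N:1]C(F)(F)F`

One change between the two reactions: the group on C9 is a hydrogen in one and an acetyl group in the other. Hydrogen member, as drawn: `[CH2:9]=[N+:8]=[N-:4].C[C:5](C)=[N:1]C(F)(F)F>>C[C:5]1(C)[CH2:9][N:8]=[N:4][N:1]1C(F)(F)F`. Acetyl member, as drawn: `CC(=O)[CH:9]=[N+:8]=[N-:4].C[C:5](C)=[N:1]C(F)(F)F>>CC(=O)[C@@H:9]1[N:8]=[N:4][N:1](C(F)(F)F)[C:5]1(C)C`. Partner in both: `C[C:5](C)=[N:1]C(F)(F)F`, with two methyl groups on C5 and the trifluoromethyl group on N1.

Reading the drawings: two bonds form, C9-C5 and N4-N1. C9-N8 drops to a single bond, and C5-N1 drops to a single bond. The product is a five-membered ring of C5, C9, N8, N4 and N1. The acetyl group stands directly on C9, an atom that gains a bond in this step.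

Open questions. How high is the barrier in each member? At each transition state, which new bond has come further? What charge sits on C9 and on N1? How evenly do the two bonds change? And where does each step end?

Writing down the convention once: the level is ωB97M-V/def2-TZVP//B3LYP-D3(BJ)/def2-SVP in the gas phase and the energies are given in electronic energy, unless something else is named; a barrier is counted from the separated molecules. For the swap on C9, from the hydrogen member to the acetyl member the barrier in electronic energy above the separated molecules at ωB97M-V/def2-TZVP//B3LYP-D3(BJ)/def2-SVP in the gas phase goes up by 5.9 kcal/mol, from 14.2 kcal/mol to 20.1 kcal/mol.

Now to each transition state. For what comes next, the charges are IAO charges and the bond orders are of Wiberg's kind, in the IAO basis, at B3LYP-D3(BJ)/def2-SVP. Placing both on the path, the transition state is early in both members. One line to keep in mind: the two members are about the same in the mean share of their change in bond order that the two forming bonds have made, the charge on N4 and the charge on C5, all at the transition state.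

The group stands on C9. The bond to ask about next is C9-C5, the new bond at that very atom, and beside it N4-N1, the other new bond. Which of the two has come further in each member? At the transition state of the hydrogen member, C9-C5 is further along than N4-N1, and C9-C5 is further along than N4-N1 at the transition state of the acetyl member. How evenly do the two bonds change? Side by side, the synchronicity at the transition state of the hydrogen member, 0.56, is smaller than that at the transition state of the acetyl member, 0.66.

Then the atoms, beginning with the one that carries the group. At C9, the charge on C9 at the transition state of the acetyl member, -0.16 e, is more positive than that at the transition state of the hydrogen member, -0.27 e. N1 bears the trifluoromethyl group in both members. At that atom, the charge on N1 at the transition state of the hydrogen member, -0.43 e, is more negative than that at the transition state of the acetyl member, -0.39 e.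

Where does each step end? Both end in the five-membered ring drawn above. For the two products, the reaction energy in electronic energy between the separate, relaxed molecules of the two sides at ωB97M-V/def2-TZVP//B3LYP-D3(BJ)/def2-SVP in the gas phase for the acetyl member, -16.2 kcal/mol, is higher than that for the hydrogen member, -23.3 kcal/mol.

Back at the barriers, the barrier in electronic energy above the separated molecules at B3LYP-D3(BJ)/def2-SVP in the gas phase for the acetyl member, 17.8 kcal/mol, is higher than that for the hydrogen member, 12.3 kcal/mol.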